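Seeing `c1ccc(-c2c(C)c(ccc2)-c2nc3[c:6](o2)[cH:2][c:9](c(CNCCO)c3)OCC#N)cc1.[CH3:8]>>c1(C)c(cccc1-c1nc2[c:6]([C@@H:2]([C:9](OCC#N)C(=C2)CNCCO)[CH3:8])o1)-c1ccccc1`, the forecaster thought of the parent addition of a methyl radical to benzene as its reference. The step is an attack of a small carbon radical at a carbon of a six-membered aromatic ring.

What has to be known before any energy can be judged? The place of the new bond comes first. As drawn, C2-C8 forms between the methyl carbon C8 and the ring carbon C2. In the substrate C2 carries a hydrogen and sits between C9, which bears the cyanomethoxy group, and C6, which bears the ring oxygen of the oxazole. In the product C2 is a tetrahedral centre holding C8 and that hydrogen.

What could move the barrier away from the benzene reference? The forecaster reasoned that oxygen lone pairs on both neighbours could stabilise spin in the adduct slightly. Extended conjugation with the oxazole and its aryl group should help a little too. The forecaster judged polar assistance to be poor because a weakly nucleophilic radical would meet an electron-rich position. The cyanomethyl group was thought to offset this only slightly. Dispersion attraction from a large, polarisable substrate should trim the electronic barrier as well. The forecaster concluded that the barrier should lie slightly below that of benzene. The forecaster expected the forming C2-C8 bond to be long at the saddle point, as in early radical additions.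

How high does the barrier lie? Numbers mean gas-phase electronic energy, measured from the isolated molecules. The source of geometries and energies is a neural network potential named OrbMol v2. The computation yields a 7.8 kcal/mol barrier. The blind guess of 7.0 kcal/mol for the barrier lies 0.8 kcal/mol under the calculated value. The path was traced from a single initial conformer.

What does the whole step come to in energy? The step carries a -21.1 kcal/mol reaction energy between the separate, relaxed molecules of both sides.

Does the ring register the new bond at C2? Two ring bonds flank that carbon, and each needs checking. On the side of the ether oxygen the structures show C9-C2 of length 1.39 Å at the start of the path, C9-C2 at 1.42 Å in the transition structure and C9-C2 at 1.51 Å at the path's end. On the side of the ring oxygen the same three pictures show a C2-C6 distance of 1.38 Å at the path's start, C2-C6 at 1.40 Å in the transition state and C2-C6 at 1.48 Å at the product end.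

That leaves the new bond itself. The optimised structures have C2-C8 of length 1.54 Å at the product end and C2-C8 at 2.20 Å in the transition structure. The guess of 2.29 Å for C2-C8 is 0.09 Å longer than the calculated value. The potential imitates ωB97M-V/def2-TZVPD. To agree with DFT on like steps, the energy of the separated reactants was raised by four tenths of a kcal/mol.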